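`CC(=O)[C:1]#[N+:4][O-:6].C[CH:3]=[CH2:9]`

Two bonds have to be made, C1-C3 and O6-C9, in `CC(=O)[C:1]#[N+:4][O-:6].C[CH:3]=[CH2:9]>>CC(=O)[C:1]1=[N:4][O:6][CH2:9][C@H:3]1C`. The step drawn here, read from left to right, is a 1,3-dipolar cycloaddition of a nitrile oxide to an alkene.

Take the molecules one at a time. The nitrile oxide is `CC(=O)[C:1]#[N+:4][O-:6]`, and its working part is a chain of three atoms: C1, N4 and O6, with a triple bond between C1 and N4, a formal plus charge on N4 and a formal minus charge on O6. The alkene is `[CH2:9]=[CH:3]C`, propene, with its double bond between C3 and C9. The product is `CC(=O)[C:1]1=[N:4][O:6][CH2:9][C@H:3]1C`, a ring of five atoms with no formal charges left. Going round that ring from C1, you meet N4, O6, C9 and C3, and then you are back at C1.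

Now the bookkeeping. C1-C3 forms at one end of the chain, and O6-C9 forms at the other. C1-N4 drops to a double bond, and C3-C9 drops to a single bond. Nothing comes apart in the drawing: every pair of atoms joined on the left is still joined on the right. N4-O6 is drawn as a single bond on both sides of the arrow, and it ends up as a side of the new ring.

Next, what is attached where the action is. C1 bears an acetyl group, with the carbonyl carbon bonded straight to C1, and that group stays there through the step. C3 bears a methyl group and one hydrogen. C9 is a methylene end with two hydrogens and no carbon group of its own. N4 and O6 carry no groups at all. The pairing as drawn puts the methyl-bearing alkene carbon on the acetyl-bearing carbon, and the methylene end on the oxygen. In the product, then, the acetyl and methyl groups stand on neighbouring ring atoms, C1 and C3. C3 is now a stereocentre, holding the methyl group, a hydrogen, C1 and C9, and the drawing gives one of its two mirror forms.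

At the saddle point the reacting atoms C1, N4, O6, C9 and C3 form a ring of five atoms.

At B3LYP-D3(BJ)/def2-SVP in the gas phase: electronic energies, counted from the complex of the two partners; a bond's progress is the share made of its change in Wiberg bond order between the path's two ends. The step has a barrier of 12.9 kcal/mol and a reaction energy of -40.6 kcal/mol. At the saddle point C1-C3 measures 2.21 Å (bond order 0.27) and O6-C9 measures 2.49 Å (bond order 0.18). On the mean the two forming bonds have come 23% of their way at the saddle point; the 1,461 steps of its class computed alike show a median of 26%, eight of ten between 21% and 31%: this step lies inside that span. Up to a reaction energy of -34.6 kcal/mol, their median, these steps make up the more downhill half, with saddle points at a median of 24%; the other half at 29%: in this class the bonds have come less far at the saddle points of the more downhill steps; this step is of the more downhill half. Its class beside two others computed alike, in the order of their median reaction energies; each gives that median and the median of how far the bonds have come at the saddle points: this step's class, 1,461 steps: -34.6 kcal/mol, 26%; a 1,3-dipolar cycloaddition of a diazo compound to an alkene, 657 steps: -23.3 kcal/mol, 34%; a loss of dihydrogen from a cyclohexa-1,4-diene to an arene, 45 steps: -3.4 kcal/mol, 47%. For steps much like this one the more reliable ωB97M-V/def2-TZVP puts the reaction energy about 9 kcal/mol lower than B3LYP-D3(BJ)/def2-SVP does, which would make it about -50 kcal/mol for this step. At ωB97M-V/def2-TZVP the median reaction energy for this step's class would be about -45 kcal/mol in place of -34.6 kcal/mol. At ωB97M-V/def2-TZVP the median reaction energy for the 1,3-dipolar cycloaddition of a diazo compound to an alkene would be about -31 kcal/mol in place of -23.3 kcal/mol.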